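`Cl[C:3]#[N+:9][O-:4].CC/[CH:6]=[CH:7]/C=O`

Five atoms make up the ring in which the bonds change: C3, N9 and O4 from one molecule, C6 and C7 from the other. One molecule is chloronitrile oxide, `Cl[C:3]#[N+:9][O-:4]`. Its heavy-atom chain runs from the chlorine through C3 and N9 to O4. C3 is triply bonded to N9, N9 carries a formal positive charge and O4 a formal negative charge. The chlorine is the one substituent on C3.

The other molecule is the enal `CC/[CH:6]=[CH:7]/C=O`, and its carbon-carbon double bond joins C6 and C7. C7 is the alpha carbon of the enal and bears a hydrogen and the aldehyde group. C6 is the beta carbon and bears a hydrogen and the ethyl group. The aldehyde group and the ethyl group stand on opposite ends of the double bond, in the (E) arrangement.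

Two bonds form in the same step: C3-C7 joins the nitrile oxide carbon to the alpha carbon, and O4-C6 joins the oxygen to the beta carbon. C7-C6 drops to a single bond, and C3-N9, triple in the reactant, is drawn double in the product. No bond breaks as drawn. In the transition state, the aldehyde's carbonyl group is s-trans to the reacting double bond.

The product, `CC[C@@H:6]1[O:4][N:9]=[C:3](Cl)[C@H:7]1C=O`, is an isoxazoline, a five-membered ring that runs O4, N9, C3, C7, C6 and back to O4. The formal charges on N9 and O4 are absent from it as drawn. The chlorine remains on C3, which is now a ring carbon double-bonded to N9. The aldehyde group remains on C7, the ring carbon beside C3, and the ethyl group remains on C6, the ring carbon beside O4. C6 and C7 each keep their hydrogen, and both are drawn as stereocentres with a defined configuration.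

40 reactions that we have computed ourselves make up a card of this reaction's class: each, as drawn, a 1,3-dipolar cycloaddition of a nitrile oxide to an alkene, each with a path that joins its two ends; all of them pair a nitrile oxide with an (E)-1,2-disubstituted alkene, come from parent structures in which the group on the nitrile oxide's carbon and the (E) group on the beta carbon of the enal are varied, and have 9 to 11 non-hydrogen atoms in all. The level is ωB97M-V/def2-TZVP//B3LYP-D3(BJ)/def2-SVP in the gas phase, the energies are electronic, and a barrier counts from the separated molecules. On the card the middle eight tenths of the barriers run from 8.7 kcal/mol to 16.8 kcal/mol, around a median of 11.9 kcal/mol. The card's test on itself: each member is left out in turn and given the median of the others; the mean absolute error is 2.6 kcal/mol, and 45% of the estimates lie within two kcal/mol. Made without this reaction, the estimate is 11.9 kcal/mol. The calculation gives a barrier of 7.8 kcal/mol. Among the card's barriers this one lies under the lower end of the span that holds eight of ten. At 4.1 kcal/mol too high, the estimate's miss is larger than the card's mean error of 2.6 kcal/mol. At the saddle point, for C3-C7 the card's middle eight tenths run from 2.07 Å to 2.26 Å, the card's estimate is 2.17 Å, the calculated length 2.29 Å; for O4-C6 the card's middle eight tenths run from 2.21 Å to 2.47 Å, the card's estimate is 2.35 Å, the calculated length 2.35 Å. Judged by how far the bond changes have come, the transition state is early.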